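Two bonds have to be made in `C[CH:7]=[N+:4]=[N-:8].C[C:1]#[C:6]CO>>C[C@@H:7]1[N:4]=[N:8][C:6](CO)=[C:1]1C`: C7-C1 and N8-C6. No bond is drawn as broken outright. C7-N4 drops to a single bond, and the triple bond C1-C6 ends up as a double bond. The step drawn here, read from left to right, is a 1,3-dipolar cycloaddition of a diazo compound to an alkyne.

Reading the drawing as a plan for the reaction, C7 carries a methyl group and a hydrogen, C1 carries a methyl group, and C6 carries the hydroxymethyl group. The product is a five-membered ring made of C7, N4, N8, C6 and C1. At the saddle point the reacting atoms form a ring of five atoms. The saddle point and the minima on both sides were optimised at B3LYP-D3(BJ)/def2-SVP, and every other level here is a single point on those geometries.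

Before I rely on any figure for this step, I want to ask a few things. How high is the barrier? Which way does that figure move with another basis set, and which way with another functional? How much does the reaction energy depend on the level? Energies are given in electronic energy at B3LYP-D3(BJ)/def2-SVP in the gas phase and a barrier is counted from the separated molecules, unless something else is named.

Take the basis set to begin with, where from B3LYP-D3(BJ)/def2-SVP to B3LYP-D3(BJ)/6-31G(d)//B3LYP-D3(BJ)/def2-SVP the barrier, counted from the separated molecules, falls by 1.3 kcal/mol; both barriers are in electronic energy in the gas phase. With a second basis set, from B3LYP-D3(BJ)/def2-SVP to B3LYP-D3(BJ)/def2-TZVP//B3LYP-D3(BJ)/def2-SVP the barrier, counted from the separated molecules, rises by 2.7 kcal/mol; both barriers are in electronic energy in the gas phase. Now change the functional and keep the basis set of the geometry's own level: from B3LYP-D3(BJ)/def2-SVP to ωB97X-D/def2-SVP//B3LYP-D3(BJ)/def2-SVP the barrier, counted from the separated molecules, rises by 3.2 kcal/mol; both barriers are in electronic energy in the gas phase. The remaining single point swaps both functional and basis set, and from B3LYP-D3(BJ)/def2-SVP to ωB97M-V/def2-TZVP//B3LYP-D3(BJ)/def2-SVP the barrier, counted from the separated molecules, rises by 3.9 kcal/mol; both barriers are in electronic energy in the gas phase.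

So how high is the climb in each case? The reference for all these shifts is an 11.3 kcal/mol barrier in electronic energy above the separated molecules at B3LYP-D3(BJ)/def2-SVP in the gas phase. The first change of basis set leaves the step with a 10.0 kcal/mol barrier in electronic energy above the separated molecules at B3LYP-D3(BJ)/6-31G(d)//B3LYP-D3(BJ)/def2-SVP in the gas phase. The second gives it a 14.0 kcal/mol barrier in electronic energy above the separated molecules at B3LYP-D3(BJ)/def2-TZVP//B3LYP-D3(BJ)/def2-SVP in the gas phase. The change of functional brings a 14.5 kcal/mol barrier in electronic energy above the separated molecules at ωB97X-D/def2-SVP//B3LYP-D3(BJ)/def2-SVP in the gas phase. The remaining single point brings a 15.2 kcal/mol barrier in electronic energy above the separated molecules at ωB97M-V/def2-TZVP//B3LYP-D3(BJ)/def2-SVP in the gas phase.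

Now the other end of the step, the ring `CC1=C(CO)N=N[C@H]1C` set against the two starting molecules. The reference gives a reaction energy that comes to -57.1 kcal/mol in electronic energy between the separate, relaxed molecules of the two sides at B3LYP-D3(BJ)/def2-SVP in the gas phase. The first change of basis set gives a reaction energy that comes to -60.5 kcal/mol in electronic energy between the separate, relaxed molecules of the two sides at B3LYP-D3(BJ)/6-31G(d)//B3LYP-D3(BJ)/def2-SVP in the gas phase. The second gives a reaction energy that comes to -51.7 kcal/mol in electronic energy between the separate, relaxed molecules of the two sides at B3LYP-D3(BJ)/def2-TZVP//B3LYP-D3(BJ)/def2-SVP in the gas phase. The change of functional brings a reaction energy that comes to -63.1 kcal/mol in electronic energy between the separate, relaxed molecules of the two sides at ωB97X-D/def2-SVP//B3LYP-D3(BJ)/def2-SVP in the gas phase. The remaining single point brings a reaction energy that comes to -59.7 kcal/mol in electronic energy between the separate, relaxed molecules of the two sides at ωB97M-V/def2-TZVP//B3LYP-D3(BJ)/def2-SVP in the gas phase.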